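The ring of atoms in which the bonds change can be read from the labels of this reaction: `CC[C:5]#[N+:6][O-:4].O=C1C=CC(=O)[CH:2]=[C:9]1Br>>CC[C:5]1=[N:6][O:4][C@@H:2]2C(=O)C=CC(=O)[C@:9]12Br`. At the transition state the reacting atoms form a ring of five atoms: C5, N6 and O4 from one partner, C2 and C9 from the other.

One partner is a nitrile oxide, `CC[C:5]#[N+:6][O-:4]`. An ethyl group is attached to C5, a triple bond joins C5 to N6, and N6 is joined to O4. As drawn, N6 carries a formal plus charge and O4 a formal minus charge.

The other partner is a bromoquinone, `O=C1C=CC(=O)[C:9](Br)=[CH:2]1`. It is a six-membered ring with carbonyl groups at opposite ring positions and two carbon-carbon double bonds between them. One of these double bonds joins C2 to C9. C2 bears a hydrogen, C9 bears the bromine, and each of the two is joined to one of the carbonyl carbons. The other ring double bond carries a hydrogen on each carbon, and it stands unchanged in the product as drawn.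

The drawing also says which end goes where. In the product, `CC[C:5]1=[N:6][O:4][C@@H:2]2C(=O)C=CC(=O)[C@:9]12Br`, C5 is bonded to C9 and O4 is bonded to C2. The carbon end of the nitrile oxide therefore lands on the carbon bearing bromine, and the oxygen end lands on the carbon bearing hydrogen. A new ring closes, and it shares C9-C2 with the six-membered ring. The formal charges on N6 and O4 are gone. The ethyl group stays on C5. C9 now has four neighbours: bromine, C5, C2 and a carbonyl carbon. C2 has a hydrogen, O4, C9 and the other carbonyl carbon. Both are stereocentres as drawn.

How high is the barrier to this addition?

Energies are electronic, at B3LYP-D3(BJ)/def2-SVP; the barrier is counted from the complex of the two partners; each number in a solvent rests on single points at the gas-phase geometries and is set against the gas phase; 0.5 kcal/mol or less counts as about the same. In the calculation this addition has a barrier of 16.5 kcal/mol in the gas phase. In the conductor-like model acetonitrile raises the barrier by 0.2 kcal/mol and toluene raises it by 0.1 kcal/mol: both count as about the same as in the gas phase. In SMD acetonitrile raises the barrier by 0.3 kcal/mol and toluene raises it by 0.6 kcal/mol: the first counts as about the same as in the gas phase. For each solvent the two continuum models, the conductor-like one and SMD, give barriers within 0.5 kcal/mol of each other. Charges are IAO charges. The labelled atoms are C5, N6 and O4 of the nitrile oxide and C2 and C9 of the quinone ring: C5-C9 and O4-C2 form, C5-N6 drops to a double bond, and C9-C2 drops to a single bond. The labelled atoms bear 0.14 e less charge, whatever its sign, at the transition state than at the reactant end of the path. In every 100 steps computed alike whose labelled atoms bear over 0.10 e less charge, signs aside, at the transition state, acetonitrile in the conductor-like model lowers the barrier in 30, raises it in 35 and leaves it about the same in 35: this step belongs to the 35 with about the same barrier; in SMD acetonitrile leaves this step's barrier about the same.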